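At the reactant end of the path, before any bond has started to change, there are two molecules with every bond as drawn, and the scheme I work from is `CC(C)(C)[C:5]#[N+:1][CH2-:7].C1[CH:3]=[CH:2]1>>CC(C)(C)[C:5]1=[N:1][CH2:7][C@H:2]2C[C@@H:3]12`. As drawn, from left to right, this step is a 1,3-dipolar cycloaddition of a nitrile ylide to an alkene.

I take the left-hand molecule, `[CH2-:7][N+:1]#[C:5]C(C)(C)C`, as the nitrile ylide, and I go through it atom by atom, as I do with a scheme in my notebook. Its reacting part is a chain of three atoms: C5, N1 and C7. The carbon of its carbon-nitrogen triple bond is C5, and that carbon carries a tert-butyl group. N1 bears the formal plus charge and has no substituent of its own. C7 is a methylene end with two hydrogens, and it bears the formal minus charge.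

The right-hand molecule, `[CH:2]1=[CH:3]C1`, is the alkene, cyclopropene: a three-membered ring with one double bond. That double bond is C3-C2. Each of C2 and C3 carries one hydrogen and a bond to the ring's methylene carbon. Apart from that ring methylene, the tert-butyl group is the one carbon group on the reacting atoms.

Now the changes as drawn. Two bonds form. C5-C3 forms between the carbon with the tert-butyl group and one alkene carbon. C7-C2 forms between the methylene end and the other alkene carbon. C3-C2 drops to a single bond and stays in the product as a ring bond, and C5-N1 drops from a triple to a double bond.

The product, `CC(C)(C)[C:5]1=[N:1][CH2:7][C@H:2]2C[C@@H:3]12`, is a neutral bicycle as drawn: a five-membered ring holding one nitrogen and a carbon-nitrogen double bond, fused to the three-membered ring that came in with the alkene. Read around the new ring, the atoms run C5, N1, C7, C2, C3 and back to C5. C5 keeps its tert-butyl group and now stands next to C3. C7 has become a ring methylene between N1 and C2. C2 and C3 are the two ring-fusion atoms, each carrying one hydrogen, and the methylene carbon of the old cyclopropene bridges them.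

Counted from the complex of the two partners, the energies are electronic, at B3LYP-D3(BJ)/def2-SVP in the gas phase; how far a bond has come is measured by the share made of its change in Wiberg bond order from end to end of the path. This step's barrier is 3.0 kcal/mol and its reaction energy -94.3 kcal/mol. At the saddle point C5-C3 measures 2.50 Å (bond order 0.18) and C7-C2 measures 2.63 Å (bond order 0.17). On the mean the two forming bonds have come 16% of their way at the saddle point; the 166 steps of its class computed alike show a median of 23%, eight of ten between 17% and 27%: this step lies at the lower edge of that span. Cut in two at their median reaction energy, -61.9 kcal/mol, these steps part so: the more downhill half has its saddle points at a median of 22%, the other half at 24%: in this class the bonds have come less far at the saddle points of the more downhill steps; this step is of the more downhill half. Its class beside two others computed alike, in the order of their median reaction energies; each gives that median and the median of how far the bonds have come at the saddle points: this step's own class, 166 steps: -61.9 kcal/mol, 23%; 614 steps of the kind a hetero-Diels-Alder reaction of a diene with a heterodienophile: -15.4 kcal/mol, 43%; 409 steps of the kind a retro-hetero-Diels-Alder loss of carbon dioxide from a 3,6-dihydro-2-pyranone to a diene: -0.4 kcal/mol, 53%. For steps of this kind the more reliable ωB97M-V/def2-TZVP puts the reaction energy about 8 kcal/mol lower than B3LYP-D3(BJ)/def2-SVP does, which would make it about -102 kcal/mol for this step. At ωB97M-V/def2-TZVP the median reaction energy for this step's class would be about -70 kcal/mol in place of -61.9 kcal/mol.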